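What sits around the reacting atoms in `COc1cc(-c2nncn2-c2ccc(OC)c(OC[CH:3]=[CH2:8])[c:5]2)cc(OC)c1OC>>COc1cc(-c2nncn2-c2ccc(OC)c3[c:5]2[CH2:8][CH:3]CO3)cc(OC)c1OC`? In the reactant, C5 is a carbon of the benzene ring and carries the unpaired electron. One of its ring neighbours bears the triazole ring, and the other bears the oxygen of the allyl ether. C8 is the terminal methylene carbon of the allyl group, C3 is its inner alkene carbon, and a further methylene joins C3 to that oxygen.

Which bonds change? C8-C5 forms, and C8-C3 becomes single. In the product, C3 carries the unpaired electron. The reaction is a six-membered ring closure by an aryl radical onto an allyl group.

A drawing gives connectivity and nothing else, so what has to be known? How close are C8 and C5 in the transition state? Does C8-C3 there look like the alkene of the reactant or the single bond of the product? How high does the barrier lie, and where does the step finish in energy?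

Take the distance. The new bond appears with C8-C5 at 2.36 Å in the transition state. What can that length be set against? The yardstick is C8-C5 measuring 1.51 Å at the product end.

Now the alkene bond. The optimised structures have C8-C3 at 1.32 Å at the reactant end, C8-C3 measuring 1.34 Å at the saddle and C8-C3 measuring 1.49 Å at the product end of the path.

That leaves the energies, and a sceptic asks what kind they are. For the energies, counting starts at the starting minimum, with gas-phase free energy (298 K, 1 atm, Grimme's treatment of low modes). The source of the energies and structures is OrbMol v2, a neural network potential.

How high is the climb? The calculation shows a barrier of 4.2 kcal/mol. And where does the step finish? It closes with a -38.4 kcal/mol reaction energy between the two end minima. The path began from a single starting conformer. The potential was trained to match ωB97M-V/def2-TZVPD.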